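Look at the two molecules before anything else. The diene is `Br[C:1]([CH:6]=[CH2:3])=[CH2:9]`: four carbons in a row, C9, C1, C6 and C3, with a bromine atom on the inner carbon C1 and methylene groups at both ends. Its partner is `O=C1NC(=O)[CH:2]=[CH:7]1`, a five-membered ring in which the alkene carbons C2 and C7 each sit next to a carbonyl group, and the two carbonyl groups are joined through a nitrogen that bears a hydrogen.

What has to happen to reach `O=C1NC(=O)[C@H:2]2[CH2:9][C:1](Br)=[CH:6][CH2:3][C@@H:7]12`? Two new bonds are needed. C3-C7 forms, and C9-C2 forms. C3-C6 drops to a single bond, C1-C9 drops to a single bond, and C7-C2 drops to a single bond. C6-C1 rises to a double bond, and the bromine stays on C1. At the transition state the reacting atoms form a ring of six atoms, and its shape is endo.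

Now you ask the plain question: how high is the barrier? Before you take down a number, ask a second one: a barrier in which kind of energy, counted from where, and by which method? Here is the convention for this case: what follows is electronic energy at ωB97M-V/def2-TZVP on geometries from B3LYP-D3(BJ)/def2-SVP in the gas phase wherever nothing else is named, with each barrier counted from the separated molecules.

On those terms the saddle point has a barrier in electronic energy above the separated molecules at ωB97M-V/def2-TZVP//B3LYP-D3(BJ)/def2-SVP in the gas phase that comes to 12.9 kcal/mol.

Is that the only number this one saddle point can carry? Keep the structures fixed and change the method alone: on the geometries optimised at B3LYP-D3(BJ)/def2-SVP, the saddle point's and those of the minima on both sides, the barrier in electronic energy above the separated molecules in the gas phase comes to 6.0 kcal/mol at B3LYP-D3(BJ)/def2-SVP, 10.0 kcal/mol at B3LYP-D3(BJ)/def2-TZVP, 4.4 kcal/mol at PBE0-D3(BJ)/def2-SVP, 10.3 kcal/mol at ωB97X-D/def2-SVP and 12.9 kcal/mol at ωB97M-V/def2-TZVP.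

How does each stand against the method that made the geometries? Start with the basis set: in electronic energy in the gas phase, the change from B3LYP-D3(BJ)/def2-SVP to B3LYP-D3(BJ)/def2-TZVP//B3LYP-D3(BJ)/def2-SVP raises the barrier, counted from the separated molecules, by 4.0 kcal/mol. Then swap the functional: in electronic energy in the gas phase, the change from B3LYP-D3(BJ)/def2-SVP to PBE0-D3(BJ)/def2-SVP//B3LYP-D3(BJ)/def2-SVP lowers the barrier, counted from the separated molecules, by 1.6 kcal/mol. Another functional comes next: in electronic energy in the gas phase, the change from B3LYP-D3(BJ)/def2-SVP to ωB97X-D/def2-SVP//B3LYP-D3(BJ)/def2-SVP raises the barrier, counted from the separated molecules, by 4.3 kcal/mol.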